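Reading the groups off the drawing, `C[C:6](N)=[O:2].[H]/N=[C:7](/C)[CH:5](C)[CH3:9]>>C[CH:5]=[CH2:9].[H]/N=[C:7](/C)[C:6](C)(N)[OH:2]`, C6 is the carbonyl carbon of acetamide and bears a methyl group and an amino group besides O2, while C7 is the imine carbon of the partner and bears a methyl group and the imine nitrogen with its hydrogen besides C5. This step is classed by the bonds that change in it: a carbon-carbon bond forms, a hydrogen-oxygen bond forms, a carbon-carbon bond breaks, a carbon-hydrogen bond breaks, a carbon-carbon single bond becomes a double bond and a carbon-oxygen double bond becomes a single bond; the other members are steps that start from two molecules, taken from a public data set and computed anew, that share this pattern. Of a structure only the changing bonds, and which of them have an atom in common, decide on membership; 10 non-hydrogen atoms is the largest member's size. C5 is the methine carbon of an isopropyl group on C7: it holds one hydrogen, a methyl group and C9, and C9 is the second methyl carbon of that group, with H9 as one of its three hydrogens. O2 carries no hydrogen in the drawing, and C9 is a saturated carbon. The C9-H9 bond breaks and the new H9-O2 bond forms, which hands H9 from carbon to oxygen. C5-C7 breaks, and C7-C6 forms in its place, so C7 exchanges C5 for C6 as its carbon neighbour. C5-C9 rises to a double bond, and C6-O2 drops to a single bond. At the saddle point the reacting atoms form a ring of six atoms: C5, C7, C6, O2, H9 and C9. Two molecules come out. One is propene, with its new double bond between C5 and C9. In the other, C6 is a saturated carbon that now bears C7 and a hydroxyl group made of O2 and the former H9. Geometries from B3LYP-D3(BJ)/def2-SVP; on them electronic energies in the gas phase, barriers from the separated molecules. This step's barrier is 94.4 kcal/mol at B3LYP/def2-SVP and 84.5 kcal/mol at B3LYP-D3(BJ)/def2-SVP: it moves by -9.9 kcal/mol. Of its class 48 steps are computed alike: for them that move has a median of -7.3 kcal/mol, and eight of ten lie between -8.4 kcal/mol and -6.2 kcal/mol: this step lies under the lower end of that span. Take the barrier at B3LYP/def2-SVP of a next step computed alike and add the median of its class; the barrier at B3LYP-D3(BJ)/def2-SVP should lie within 1.1 kcal/mol of that: the sum lay that near in eight of ten or more of the steps counted. On this step itself the barrier at B3LYP/def2-SVP lies 9.9 kcal/mol from the one at B3LYP-D3(BJ)/def2-SVP; the median added brings it to 87.1 kcal/mol, 2.6 kcal/mol away: outside the allowance. This step is one of the 48 steps counted.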